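How far along its path does the saddle point of the step `COc1ccc([C:2]#[N+:1][CH2-:9])cc1.C[CH:4]=[CH2:8]>>COc1ccc([C:2]2=[N:1][CH2:9][CH2:8][C@@H:4]2C)cc1` lie, and where does that place stand among steps of the same class?

Two bonds have to be made, C2-C4 and C9-C8, and no bond breaks. C4-C8 drops to a single bond. As drawn, from left to right, this step is a 1,3-dipolar cycloaddition of a nitrile ylide to an alkene.

The nitrile ylide is `COc1ccc([C:2]#[N+:1][CH2-:9])cc1`, the alkene is `C[CH:4]=[CH2:8]`, and the product is `COc1ccc([C:2]2=[N:1][CH2:9][CH2:8][C@@H:4]2C)cc1`. In the nitrile ylide the reacting chain runs C2, N1, C9. C2 carries a benzene ring, and that ring has a methoxy group para to C2. As drawn, C2 is joined to N1 by a triple bond, N1 bears the formal positive charge and C9 bears the formal negative charge. C9 is a methylene end with two hydrogens and no other group. N1 is bonded to C2 and C9 alone.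

The alkene is propene, with its double bond between C4 and C8. C4 is the inner carbon of that double bond: it carries one hydrogen and a methyl group. C8 is the terminal carbon and carries two hydrogens. The new bonds therefore pair the two ends in a definite way: C4, with its methyl group, is joined to C2, with its aryl group, and C8 is joined to C9, so that two methylene carbons become neighbours.

The product is neutral as drawn, with no formal charges left. It holds a five-membered ring with one nitrogen in it. Going round that ring from C2, the atoms are N1, C9, C8 and C4, and the line closes back on C2. The one double bond of the ring joins C2 and N1. C2 keeps its aryl group, and C4 keeps its methyl group and its hydrogen and is a stereocentre as drawn. C9 and C8 are both methylene groups of the ring, C9 being the one bonded to N1.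

How far a bond has come means the share that it has made of its change in Wiberg bond order between the path's two ends; energies are electronic, at B3LYP-D3(BJ)/def2-SVP, in the gas phase, counted from the complex of the two partners. The step has a barrier of 9.3 kcal/mol and a reaction energy of -65.7 kcal/mol. The saddle point has C2-C4 at 2.43 Å (bond order 0.24) and C9-C8 at 2.48 Å (bond order 0.25). At the saddle point the two forming bonds have come 25% of their way on the mean; its class, 166 steps computed alike, has a median of 23%, with eight of ten from 17% to 27%: this step lies inside that span. Up to a reaction energy of -61.9 kcal/mol, their median, these steps make up the more downhill half, with saddle points at a median of 22%; the other half at 24%: in this class the bonds have come less far at the saddle points of the more downhill steps; this step is of the more downhill half. Its class beside two others computed alike, in the order of their median reaction energies; each gives that median and the median of how far the bonds have come at the saddle points: this step's class, 166 steps: -61.9 kcal/mol, 23%; a transfer of two hydrogens from an amine borane to a carbonyl group, 97 steps: -15.3 kcal/mol, 38%; a [2+2] cycloreversion of a cyclobutanone to a ketene and an alkene, 32 steps: +22.7 kcal/mol, 52%. Eight of ten or more of the steps of this step's class keep within 6 points of its median; allow for as much on a next step of the class; less far the more downhill that next step is. For steps of this kind the more reliable ωB97M-V/def2-TZVP puts the reaction energy about 8 kcal/mol lower than B3LYP-D3(BJ)/def2-SVP does, which would make it about -74 kcal/mol for this step. At ωB97M-V/def2-TZVP the median reaction energy for this step's class would be about -70 kcal/mol in place of -61.9 kcal/mol.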